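`C[N+:4]([B-:6](F)(F)[CH2:5][C:1](c1ccccc1Cl)=[CH2:9])=[CH2:8]`

The ring of atoms in which the bonds change runs from C8 through N4, B6, C5, C1 and C9 and back to C8, in this step: `C[N+:4]([B-:6](F)(F)[CH2:5][C:1](c1ccccc1Cl)=[CH2:9])=[CH2:8]>>C[N:4]([B:6](F)F)[CH2:8][CH2:9][C:1](c1ccccc1Cl)=[CH2:5]`. C9-C8 forms and C5-B6 breaks. In the same step, C1-C5 rises to a double bond, while C9-C1 and N4-C8 each drop to a single bond. The plus charge on N4 and the minus charge on B6 in the reactant are gone in the product. The chlorinated aryl ring on C1 stays outside the six atoms.

As drawn, from left to right, this step is a transfer of the allyl group from boron to the imine carbon within the adduct of an allylborane with an imine, over a ring of six, giving an aminoborane.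

The ring at the saddle point is a chair. How high is that saddle point, and which of its several numbers is meant by "the barrier"?

A starting convention settles the first answer: unless something else is named, barriers are counted from the reactant at its lowest located minimum and given in electronic energy, in the gas phase, at ωB97M-V/def2-TZVP//B3LYP-D3(BJ)/def2-SVP. The calculation places the saddle point at a 10.3 kcal/mol barrier above the reactant at its lowest located minimum, in electronic energy at ωB97M-V/def2-TZVP//B3LYP-D3(BJ)/def2-SVP in the gas phase.

What becomes of this number once the vibrations enter? Zero-point energy is the next term, and with it the saddle point stands at a 10.5 kcal/mol barrier above the reactant at its lowest located minimum, in electronic energy with zero-point energy at ωB97M-V/def2-TZVP//B3LYP-D3(BJ)/def2-SVP in the gas phase. The next kind of energy brings a 9.7 kcal/mol barrier above the reactant at its lowest located minimum, in enthalpy at ωB97M-V/def2-TZVP//B3LYP-D3(BJ)/def2-SVP in the gas phase.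

And in free energy? Here the calculation arrives at an 11.4 kcal/mol barrier above the reactant at its lowest located minimum, in free energy (harmonic, 1 atm) at ωB97M-V/def2-TZVP//B3LYP-D3(BJ)/def2-SVP in the gas phase. At B3LYP-D3(BJ)/def2-SVP in the gas phase, free energy (harmonic, 1 atm) in place of electronic energy raises the barrier, counted from the reactant at its lowest located minimum, by 1.1 kcal/mol.

How are the soft vibrations handled? The treatment of low modes after Grimme gives each vibration an entropy between that of a harmonic oscillator and that of a free rotor, closer to the rotor the softer the vibration, while zero-point energy and enthalpy stay harmonic. This treatment leads to an 11.1 kcal/mol barrier above the reactant at its lowest located minimum, in free energy (low modes after Grimme, 1 atm) at ωB97M-V/def2-TZVP//B3LYP-D3(BJ)/def2-SVP in the gas phase. At B3LYP-D3(BJ)/def2-SVP in the gas phase, free energy (low modes after Grimme, 1 atm) in place of electronic energy moves the barrier, counted from the reactant at its lowest located minimum, by 0.8 kcal/mol: the two values count as about the same.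

What does the standard state do? With harmonic modes, the alternative state yields an 11.4 kcal/mol barrier above the reactant at its lowest located minimum, in free energy (harmonic, 1 M) at ωB97M-V/def2-TZVP//B3LYP-D3(BJ)/def2-SVP in the gas phase. With low modes after Grimme, it yields an 11.1 kcal/mol barrier above the reactant at its lowest located minimum, in free energy (low modes after Grimme, 1 M) at ωB97M-V/def2-TZVP//B3LYP-D3(BJ)/def2-SVP in the gas phase.

Now the geometries stay as they are and the level of theory is exchanged. What does each level say? On the geometries optimised at B3LYP-D3(BJ)/def2-SVP, the saddle point's and those of the minima on both sides, the barrier in electronic energy above the reactant at its lowest located minimum in the gas phase comes to 6.2 kcal/mol at B3LYP-D3(BJ)/def2-SVP, 7.0 kcal/mol at M06-2X/6-31G(d), 9.6 kcal/mol at M06-2X/def2-TZVP, 9.9 kcal/mol at ωB97X-D/6-311+G(d,p) and 10.3 kcal/mol at ωB97M-V/def2-TZVP.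

How does each compare with the level of the geometries themselves? That level serves as the reference in the next three comparisons. In electronic energy in the gas phase, the change from B3LYP-D3(BJ)/def2-SVP to M06-2X/6-31G(d)//B3LYP-D3(BJ)/def2-SVP moves the barrier, counted from the reactant at its lowest located minimum, by 0.8 kcal/mol: the two values count as about the same. Next, in electronic energy in the gas phase, the change from B3LYP-D3(BJ)/def2-SVP to M06-2X/def2-TZVP//B3LYP-D3(BJ)/def2-SVP raises the barrier, counted from the reactant at its lowest located minimum, by 3.4 kcal/mol. The third comparison is this: in electronic energy in the gas phase, the change from B3LYP-D3(BJ)/def2-SVP to ωB97X-D/6-311+G(d,p)//B3LYP-D3(BJ)/def2-SVP raises the barrier, counted from the reactant at its lowest located minimum, by 3.7 kcal/mol.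

What happens once a medium surrounds the molecule? Two solvents enter, each through two continuum models. At B3LYP-D3(BJ)/def2-SVP, in electronic energy, a conductor-like polarizable continuum model of toluene in place of the gas phase raises the barrier, counted from the reactant at its lowest located minimum, by 1.2 kcal/mol. For the second model of that solvent, at B3LYP-D3(BJ)/def2-SVP, in electronic energy, the SMD (solvation model based on density) continuum model of toluene in place of the gas phase moves the barrier, counted from the reactant at its lowest located minimum, by 0.7 kcal/mol: the two values count as about the same. Then comes the other solvent: at B3LYP-D3(BJ)/def2-SVP, in electronic energy, a conductor-like polarizable continuum model of acetonitrile in place of the gas phase raises the barrier, counted from the reactant at its lowest located minimum, by 2.1 kcal/mol. Its second model completes the set: at B3LYP-D3(BJ)/def2-SVP, in electronic energy, the SMD (solvation model based on density) continuum model of acetonitrile in place of the gas phase raises the barrier, counted from the reactant at its lowest located minimum, by 1.9 kcal/mol.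

Where does the step lead?

The step has a reaction energy of -26.0 kcal/mol between the minima at the two ends of the path, in electronic energy at B3LYP-D3(BJ)/def2-SVP in the gas phase.

The calculation also finds a reaction energy of -27.6 kcal/mol between the minima at the two ends of the path, in electronic energy at ωB97M-V/def2-TZVP//B3LYP-D3(BJ)/def2-SVP in the gas phase.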